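The forecaster thought of driving force the moment it saw the two structures. I put those structures in front of me: `CS[C:7]([O:1][CH2:5][C:6](Br)=[CH2:3])=[S:4]>>CS[C:7](=[O:1])[S:4][CH2:3][C:6](Br)=[CH2:5]`. As drawn, from left to right, this step is a concerted [3,3] rearrangement of an O-allylic thiono compound to the S-allylic thiolo compound.

I read the left side. C7 carries a methylthio group, a double bond to S4 and a single bond to O1. O1 is bonded to C5, a methylene. C5 is bonded to C6, which bears the bromine. C6 is double bonded to C3, the terminal methylene. Now the right side. S4 is bonded to C3, and O1 is double bonded to C7. C5 has become the methylene end of the alkene. So S4-C3 forms and O1-C5 breaks. C7-O1 rises to a double bond and S4-C7 drops to a single bond. C5-C6 rises to a double bond and C6-C3 drops to a single bond. I commit to that reading and go on.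

Now I follow the forecaster. The forecaster reasoned that a carbon-oxygen double bond in place of a carbon-sulfur double bond would give a strong driving force. It argued that a carbon-sulfur single bond should also replace a weaker carbon-oxygen single bond, but that ranking is mistaken: the carbon-oxygen single bond is the stronger of the two. The forecaster concluded that the step should be considerably exothermic.

Next, the barrier. The forecaster reasoned that the methylthio group on C7 would make S4 a good nucleophile. It thought that the same group would help carry positive charge at C7 as O1-C5 loosened. The forecaster judged that the bromine on C6 should have a small net effect on the barrier. It assumed that O1 would be a reasonable leaving group. The forecaster concluded with one figure for the barrier.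

Then the lengths. The forecaster expected O1-C5 to be moderately stretched at the transition state. It expected S4-C3 to stay long because sulfur is large. The forecaster concluded that the strong driving force should make the transition state early.

I add no forecast of my own. I turn to the calculation. Energies are given in enthalpy at PBE0-D3(BJ)/def2-SVP//B3LYP-D3(BJ)/def2-SVP in the gas phase, unless something else is named, and a barrier is counted from the reactant at its lowest located minimum.

I start with the shape of the path. The optimised structure has a single imaginary frequency of 450i cm-1. The path has a single stage. The reacting atoms form a ring of six atoms, and the shape at the transition state is a chair.

Now I weigh the two ends of the step. The calculation assigns a -15.3 kcal/mol reaction energy in enthalpy between the separate, relaxed molecules of the two sides at PBE0-D3(BJ)/def2-SVP//B3LYP-D3(BJ)/def2-SVP in the gas phase. I go to the top of the climb. Here the computed profile has a barrier of 27.6 kcal/mol in enthalpy above the reactant at its lowest located minimum at PBE0-D3(BJ)/def2-SVP//B3LYP-D3(BJ)/def2-SVP in the gas phase. The blind forecast of 25.0 kcal/mol for the barrier in enthalpy above the reactant at its lowest located minimum at PBE0-D3(BJ)/def2-SVP//B3LYP-D3(BJ)/def2-SVP in the gas phase came out 2.6 kcal/mol too low.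

I take the bond that breaks. The path opens with O1-C5 at 1.43 Å at the reactant end of the path. Next comes O1-C5 at 1.89 Å at the transition state. The forecast of 2.00 Å for O1-C5 came out 0.11 Å too long, which counts as a hit.

I take the bond that forms. The finished bond has S4-C3 at 1.84 Å at the product end of the path. The same bond has S4-C3 at 2.54 Å at the transition state. The forecast of 2.50 Å for S4-C3 came out 0.04 Å too short, which counts as a hit.

How far have the bonds come? I need a scale for that. The charges are IAO charges and the bond orders are of Wiberg's kind, in the IAO basis, at B3LYP-D3(BJ)/def2-SVP. The bond that forms carries an S4-C3 bond order of 0.33 at the transition state, and the bond that breaks carries an O1-C5 bond order of 0.43. Around the ring, the calculation has a C7-O1 bond order of 1.41 and an S4-C7 bond order of 1.37. The carbon chain has a C5-C6 bond order of 1.35 and a C6-C3 bond order of 1.53.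

I check two atoms of the ring. O1 carries -0.28 e on O1 at the reactant end of the path, then -0.38 e on O1 at the transition state. C3 carries -0.28 e on C3 at the reactant end of the path, then -0.21 e on C3 at the transition state.

Now the imaginary mode. O1-C5 makes up 80% of the stretching of the two forming and breaking bonds in the imaginary mode, and S4-C3 makes up 20% of the stretching of the two forming and breaking bonds in the imaginary mode.

I put the two bonds on one scale. S4-C3 stands at 34% of its change in bond order at the transition state, and O1-C5 stands at 54% of its change in bond order. The two forming and breaking bonds have made 44% of their change in bond order on average. The blind forecast that the transition state would be early does not hold: the transition state is central.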